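In `CC[CH:9]=[C:6]=O.C1C[CH:7]=[CH:4]O1>>CC[C@H:9]1[C:6](=O)[C@@H:7]2CCO[C@H:4]12`, C9 carries an ethyl group and one hydrogen, C6 carries no hydrogen and holds its oxygen by a double bond, C7 carries a ring methylene group and one hydrogen, and C4 carries the ring oxygen and one hydrogen. As drawn, from left to right, this step is a [2+2] cycloaddition of a ketene with an alkene to a cyclobutanone.

The molecule on the left, `CC[CH:9]=[C:6]=O`, is a ketene with four carbons in an open chain, with C9 and C6 joined by a double bond. Its partner, `[CH:7]1=[CH:4]OCC1`, is a five-membered ring of four carbons and one oxygen, with a double bond between C7 and C4. The molecule on the right, `CC[C@H:9]1[C:6](=O)[C@@H:7]2CCO[C@H:4]12`, is a bicyclic ketone: a four-membered ring made of C9, C6, C7 and C4, fused to a five-membered ring that contains the oxygen. Two bonds are new on the product side: C9-C4 forms, and C6-C7 forms. No link between two atoms is gone. C9-C6 drops to a single bond, and C7-C4 drops to a single bond. The ketone sits at C6 of the four-membered ring, with the ethyl group next to it on C9. The two rings share the bond between C7 and C4. C9, C7 and C4 are each drawn with a fixed configuration in the product.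

Only the level of the energy changes: the geometries are those of B3LYP-D3(BJ)/def2-SVP; all energies are electronic energies in the gas phase; a reaction energy is the difference between the separate, relaxed molecules of the two sides. For this step the calculation gives a reaction energy of -22.0 kcal/mol at B3LYP/def2-SVP and of -28.8 kcal/mol at B3LYP-D3(BJ)/def2-SVP, a shift of -6.8 kcal/mol. Within the class, over 85 counted steps, shifts run from -7.5 kcal/mol to -5.0 kcal/mol in eight cases of ten, with a median of -6.2 kcal/mol; among those counted, this step lies inside that span. Given a further step of the class, take 6.2 kcal/mol off its reaction energy at B3LYP/def2-SVP to estimate the one at B3LYP-D3(BJ)/def2-SVP; the margin is 1.3 kcal/mol, as far as that span reaches from the median; it is the shift's spread that the margin measures: how near either level comes to the true value is another matter. Worked on this step, -22.0 kcal/mol less 6.2 kcal/mol makes -28.2 kcal/mol, against -28.8 kcal/mol at B3LYP-D3(BJ)/def2-SVP; the difference, 0.6 kcal/mol, is inside the margin.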